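`C[C:10]#[N+:3][C-:4](c1cccnc1)[CH:7]=[C:8](C)[CH3:6]`

You have two bonds in front of you today: H6-C10 has to form and H6-C6 has to break, in the reaction `C[C:10]#[N+:3][C-:4](c1cccnc1)[CH:7]=[C:8](C)[CH3:6]>>C/[CH:10]=[N:3]/[C:4](c1cccnc1)=[CH:7]\[C:8](C)=[CH2:6]`. As drawn, from left to right, this step is a [1,6] shift of hydrogen from a methyl group, cis to the dipole on the far carbon of the vinyl group, to the nitrile carbon of a C-vinyl nitrile ylide, giving a 2-azatriene.

Take the left side of the drawing. What does C10 carry? A methyl group and a triple bond to N3, and N3 bears the formal positive charge. Where is the negative charge? On C4, which also holds a pyridine ring and C7. C7 is double-bonded to C8, and C8 holds two methyl groups. One of them is C6, the carbon that brings H6. Read along the chain and you pass C10, N3, C4, C7, C8 and C6, so H6 has to travel from one end of that chain to the other.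

Now the right side. The former H6 stands on C10, C10 is double-bonded to N3, and the formal charges are gone. What else has to happen in the drawing? C6-C8 rises to a double bond, C7-C4 rises to a double bond, and C8-C7 drops to a single bond. C6 ends up as a methylene end on C8. That is the bookkeeping of the structures, and you can now ask what the calculation makes of it.

For the energies that come, the level is B3LYP-D3(BJ)/def2-SVP in the gas phase, the energies are given in electronic energy and a barrier is counted from the minimum at the reactant end of the path, unless something else is named. Bond orders are Wiberg bond orders in the IAO basis and charges are IAO charges.

Keep your eye on H6, between C6 and C10. 50% into the stretch of the path in which the bonds change, the electronic energy at B3LYP-D3(BJ)/def2-SVP in the gas phase stands at 10.2 kcal/mol above the minimum at the reactant end of the path; H6-C10 is 1.54 Å long (bond order 0.27), H6-C6 is 1.21 Å long (0.66). Where does the transition state lie? The transition state comes at 55% of the stretch of the path in which the bonds change. And how high does it stand? The climb comes out as a barrier of 10.8 kcal/mol in electronic energy above the minimum at the reactant end of the path at B3LYP-D3(BJ)/def2-SVP in the gas phase. Beside it stands a barrier of 14.1 kcal/mol in electronic energy above the minimum at the reactant end of the path at ωB97M-V/def2-TZVP//B3LYP-D3(BJ)/def2-SVP in the gas phase. How far have the two bonds moved at that saddle point? At the transition state the two forming and breaking bonds stand, on average, at 43% of their change in bond order; under 40% counts as early and over 60% as late, so it is central; the per cent of the stretch measures something else, the place on the way. The path has a single stage.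

Go on along the path and look again at H6, C6 and C10. 96% into the stretch of the path in which the bonds change, the electronic energy at B3LYP-D3(BJ)/def2-SVP in the gas phase stands at 4.0 kcal/mol below the minimum at the reactant end of the path; H6-C10 is 1.10 Å long (bond order 0.86), H6-C6 is 1.99 Å long (0.05). At 96% of that stretch the path is not yet at its end: the energy there lies 11.8 kcal/mol above the minimum at the product end of the path. The step has a reaction energy that comes to -15.8 kcal/mol in electronic energy between the minima at the two ends of the path at B3LYP-D3(BJ)/def2-SVP in the gas phase.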